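The question is what this step does to its reacting atoms and where its barrier stands among steps that change the same kinds of bonds. In `C[C:2](=O)[N:1](N)[C:5](C)=[O:8]>>C[C:2](=O)[O:8]/[C:5](C)=[N:1]/N`, N1 carries an amino group and two acetyl groups, one attached through C2 and one through C5, and O8 is the carbonyl oxygen on C5. This step is classed by the bonds that change in it: a carbon-oxygen bond forms, a carbon-nitrogen bond breaks, a carbon-nitrogen single bond becomes a double bond and a carbon-oxygen double bond becomes a single bond; the other members are steps that start from one molecule, taken from two public data sets and computed anew, that share this pattern. The sorting looks at the changing bonds and at which of them share an atom, at nothing beyond in the molecule; the members hold up to 10 non-hydrogen atoms. The reactant is an uncharged hydrazine, with N1 as its inner nitrogen, bonded to both carbonyl carbons and to the terminal amino nitrogen. Along the chain through C5, O8 stands two bonds from N1 and three bonds from C2. In the step the acetyl group on C2 passes from nitrogen to oxygen: the C2-O8 bond forms and the N1-C2 bond breaks. N1-C5 rises to a double bond, and C5-O8 drops to a single bond. At the saddle point the reacting atoms N1, C2, O8 and C5 form a ring of four atoms. What is new in the product is an ester oxygen, O8, bonded to the acetyl carbon C2 and to C5, and a carbon-nitrogen double bond at C5, with N1 now bearing the amino group as its only other substituent. Gas phase, electronic energies, barriers from the minimum at the reactant end of the path; the geometries come from B3LYP-D3(BJ)/def2-SVP. Between B3LYP/def2-SVP and B3LYP-D3(BJ)/def2-SVP this step's barrier moves by +0.9 kcal/mol: from 39.2 kcal/mol to 40.1 kcal/mol. For that change the class's median is +0.3 kcal/mol over 122 steps computed alike; eight of ten lie between -0.5 kcal/mol and +1.0 kcal/mol; this step lies inside that span. The class's median move is small, +0.3 kcal/mol, so it is the allowance that counts; for a next step computed alike expect the barrier at B3LYP-D3(BJ)/def2-SVP within 0.8 kcal/mol of its barrier at B3LYP/def2-SVP plus the class's median: the sum lay that near in eight of ten or more of the steps counted. This step's own barriers, 39.2 kcal/mol at B3LYP/def2-SVP and 40.1 kcal/mol at B3LYP-D3(BJ)/def2-SVP, differ by 0.9 kcal/mol; once the median is added the distance is 0.6 kcal/mol (the sum: 39.5 kcal/mol): within the allowance. This step is itself among the 122 steps counted.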